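Can you walk me through this step, bond by bond, and tell me how high its barrier is?

Gladly. Look at what is drawn: `c1cc([C@@H:8]([F:2])[CH2:5][SiH3:3])ccn1>>[F:2][SiH3:3].c1cc([CH:8]=[CH2:5])ccn1`. C8 carries F2, one hydrogen and the pyridine ring, joined at the ring's four-position. Its neighbour C5 is a methylene carbon that carries Si3, and Si3 carries three hydrogens. As drawn, from left to right, this step is a four-centre beta-elimination of a 2-substituted ethylsilane. Reading left to right, Si3-F2 forms, while Si3-C5 breaks and C8-F2 breaks. C5-C8 rises to a double bond.

From the structures alone one would expect a single transition state. The forecaster pictured C8, F2, Si3 and C5 passing through one cyclic arrangement, and it expected a path in one stage with no intermediate. The forecaster argued that stretching C8-F2 would be the real driving event. It reasoned that positive character would build at C8 as that bond lengthened. It thought that the neighbouring Si3-C5 bond and the pyridine ring would both stabilise that character. The forecaster concluded that C8-F2 would change before Si3-F2. It expected a lengthened C8-F2 bond, a partly formed Si3-F2 bond and a moderately stretched Si3-C5 bond at the transition state, and it judged such a transition state to be central. The forecaster reasoned that breaking a strong carbon-fluorine bond would be costly, and it expected the very strong silicon-fluorine bond, the silyl neighbour and the aryl group to offset part of that cost.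

Now for the path itself. For the numbers that come, energies are given in electronic energy at B3LYP-D3(BJ)/def2-SVP in the gas phase, unless something else is named, and a barrier is counted from the minimum at the reactant end of the path. Bond orders are Wiberg bond orders in the IAO basis and charges are IAO charges.

Start with Si3-F2, C8-F2 and Si3-C5: 26% into the stretch of the path in which the bonds change, the electronic energy at B3LYP-D3(BJ)/def2-SVP in the gas phase stands at 17.6 kcal/mol above the minimum at the reactant end of the path; Si3-F2 is 2.12 Å long (bond order 0.14), Si3-C5 is 1.94 Å long (0.83), C8-F2 is 1.53 Å long (0.72).

Where does the transition state lie? The transition state lies at 53% of the stretch of the path in which the bonds change. Read the same three bonds there: 53% into the stretch of the path in which the bonds change, the electronic energy at B3LYP-D3(BJ)/def2-SVP in the gas phase stands at 33.5 kcal/mol above the minimum at the reactant end of the path; Si3-F2 is 1.88 Å long (bond order 0.35), Si3-C5 is 2.08 Å long (0.57), C8-F2 is 1.92 Å long (0.30).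

At 53% of that stretch the path is not yet at its end: the energy there lies 48.8 kcal/mol above the minimum at the product end of the path. The step carries a -15.3 kcal/mol reaction energy in electronic energy between the minima at the two ends of the path at B3LYP-D3(BJ)/def2-SVP in the gas phase.

How high is the barrier, then? The climb comes out as a barrier of 31.5 kcal/mol in electronic energy above the minimum at the reactant end of the path at ωB97M-V/def2-TZVP//B3LYP-D3(BJ)/def2-SVP in the gas phase. Beside it stands a barrier of 33.5 kcal/mol in electronic energy above the minimum at the reactant end of the path at B3LYP-D3(BJ)/def2-SVP in the gas phase. The blind forecast of 32.0 kcal/mol for the barrier in electronic energy above the minimum at the reactant end of the path at B3LYP-D3(BJ)/def2-SVP in the gas phase lies 1.5 kcal/mol under the calculated value and counts as a hit.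

Do the bonds change together or one after the other? C8-F2 reaches half of its change at 45% of the stretch of the path in which the bonds change; Si3-F2 reaches half of its change at 53% of that stretch; Si3-C5 reaches half of its change at 60% of that stretch. Looking at the saddle point itself, at the transition state, Si3-C5 is less advanced than C8-F2. On the sequence, the blind forecast that C8-F2 would change before Si3-F2 along the path has the numbers leaning in its favour: they put C8-F2 ahead, though not by enough on every measure for a firm call.

Concerning the place of the transition state, the blind forecast that the transition state would be central holds: judged by how far the bond changes have come at the transition state, 51% on average (under 40% early, over 60% late), the transition state is central; the per cent of the stretch says where it lies on the way, which is another measure. The blind forecast that the path would run in one stage holds: the path has a single stage.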